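Read as drawn, the reactant `C[c:9]1[cH:8][c:4](N)[nH][c:2]1C` is a five-membered ring of four carbons and one nitrogen. C4 and C2 are the two ring carbons on either side of that nitrogen. C4 carries the amino group, C2 carries a methyl group, and C9, the ring neighbour of C2, carries the second methyl group. C8 bears only a hydrogen and links C4 to C9.

Both paths make one new bond: C4-C2 forms across the ring. The nitrogen, C4 and C2 then make up a three-membered ring, and C4, C8, C9 and C2 make up a four-membered ring that shares the new bond with it. In the product C9-C8 is drawn as the one remaining double bond in the carbon framework. The amino group and the methyl group of C2 end up on the two carbons where the rings are fused. The two paths are one and the same reaction, and their drawings differ only in how the product is written. Path 1 leads to `C[C:9]1=[CH:8][C:4]2(N)N[C:2]12C`, with the configuration at C4 and C2 left open. Path 2 leads to `CC1=C[C@@]2(N)N[C@@]12C`, with both centres specified. The reaction gives both enantiomers, and any gap between the paths' numbers comes only from the shapes of the structures computed, not from the hand or stereo marks drawn.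

What would one expect from these drawings alone? The forecaster reasoned that the two entries describe a single transformation written twice. It reasoned that two rings this small could share an edge only in a cis fashion. The specified configuration of path 2 would then be the one arrangement open to the product, or its mirror image of equal energy. The forecaster argued that substituents and the bond formed are identical on both sides, so that nothing in them could separate the paths. Both should pass through the same transition structure, and the forecaster expected any difference between the barriers to be numerical noise.

The comparison begins with geometry and charge at the saddle point, where C4 and C2, the atoms being joined, form a ring of three with the nitrogen between them. For what follows, charges are IAO charges and bond orders are Wiberg bond orders in the IAO basis, at B3LYP-D3(BJ)/def2-SVP. The calculation finds that the two paths are about the same in the C4-C2 distance, the charge on C4 and the charge on C2, all at the transition state. As for the position along the coordinate, the transition state is early in both paths.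

The energies come next, and their convention needs stating once: the level is ωB97M-V/def2-TZVP//B3LYP-D3(BJ)/def2-SVP in the gas phase and the energies are given in electronic energy, unless something else is named; a barrier is counted from the minimum at the reactant end of the path. The cost of reaching the bicyclic product is the first question, and the calculation gives that the reaction energy in electronic energy between the minima at the two ends of the path at ωB97M-V/def2-TZVP//B3LYP-D3(BJ)/def2-SVP in the gas phase on path 1, 70.9 kcal/mol, and that on path 2, 70.9 kcal/mol, are about the same. At the level of the geometries themselves the climb is a 93.5 kcal/mol barrier in electronic energy above the minimum at the reactant end of the path at B3LYP-D3(BJ)/def2-SVP in the gas phase on path 1. Its counterpart is a 93.5 kcal/mol barrier in electronic energy above the minimum at the reactant end of the path at B3LYP-D3(BJ)/def2-SVP in the gas phase on path 2.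

On the barriers that the forecaster was asked about, the blind forecast that the two barriers would come out about the same holds: the barrier in electronic energy above the minimum at the reactant end of the path at ωB97M-V/def2-TZVP//B3LYP-D3(BJ)/def2-SVP in the gas phase on path 1, 91.4 kcal/mol, and that on path 2, 91.4 kcal/mol, are about the same. For the gap itself, the calculation gives that the barrier in electronic energy above the minimum at the reactant end of the path at ωB97M-V/def2-TZVP//B3LYP-D3(BJ)/def2-SVP in the gas phase of path 2 and that of path 1 lie 0.0 kcal/mol apart, which counts as about the same. One caution belongs beside the verdict: only every second level tried names the same winner, and a winner here means just the lower computed barrier for the same reaction, not a choice between products. With ωB97M-V/def2-TZVP as the level of the energies, the calculation supports that path 2 and path 1 lie too close to name a winner.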